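Which bonds change in the step `COC[C@H]1CCN(c2ncc3c(NC(=O)Nc4c[n:7]ccc4C(=O)NC(C)C)nn(C)c3n2)C1.C=C[CH2:4][Br:6]>>C=C[CH2:4][n+:7]1ccc(C(=O)NC(C)C)c(NC(=O)Nc2nn(C)c3nc(N4CC[C@H](COC)C4)ncc23)c1.[Br-:6]`, and what does its transition state look like?

In the substrate, N7 is a ring nitrogen that bears no hydrogen, flanked by two ring carbons that each carry one hydrogen. One of those carbons is bonded to the ring carbon holding the urea linkage, and the ring carbon para to N7 holds the isopropylamide group. In the allyl bromide, C4 is a methylene carbon bonded to Br6 and to one carbon of the carbon-carbon double bond. As drawn, from left to right, this step is a displacement of halide from an alkyl halide by the ring nitrogen of a pyridine-type heteroarene. Two bonds change: N7-C4 forms and C4-Br6 breaks. In the product, N7 carries the allyl group and a formal positive charge, and bromine stands alone as bromide, `[Br-]`.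

What are the lengths of these two bonds at the transition state, and what is the angle at C4? The saddle point has lengths of 1.93 Å for N7-C4 and 2.59 Å for C4-Br6 at the transition state, with an angle N7-C4-Br6 of 164° at the transition state. How do those lengths compare with the outer pictures? Against them stand a C4-Br6 distance of 1.97 Å at the reactant end of the path and an N7-C4 distance of 1.48 Å at the product end of the path.

Here, the charges are GFN2-xTB charges and the bond orders are of Wiberg's kind from GFN2-xTB, on the potential's geometries. What are the bond orders of N7-C4 and C4-Br6 at the saddle point? The calculation finds an N7-C4 bond order of 0.39 at the transition state and a C4-Br6 bond order of 0.40. Which partner gives electrons to the other? The substrate has given up charge at the transition state, and the allyl bromide has taken up charge at the transition state.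

How high is the step? For the height, unless something else is named, an energy here is an electronic energy from OrbMol v2 in the gas phase and a barrier is counted from the complex of the two partners. Trained on ωB97M-V/def2-TZVPD data, the neural network potential OrbMol v2 supplied geometries and energies; only one starting conformer was followed. The step carries a 36.5 kcal/mol barrier.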